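The two partners can be read directly from their drawings. The azide `N#CC[N:1]=[N+:6]=[N-:7]` carries a cyanomethyl group on N1, and the chain runs through N6 to the terminal N7. The alkyne `COC(=O)OC[C:2]#[CH:5]` has a methylene on C2 that links it to a methyl carbonate group, while C5 at the other end bears hydrogen alone. Two new bonds must form, and the two ends of each partner can be paired in two ways.

On the substituted carbon at substituted nitrogen path, N1-C2 and N7-C5 form: `N#CC[N:1]=[N+:6]=[N-:7].COC(=O)OC[C:2]#[CH:5]>>COC(=O)OC[c:2]1[n:1](CC#N)[n:6][n:7][cH:5]1`. The product `COC(=O)OC[c:2]1[cH:5][n:7][n:6][n:1]1CC#N` has the carbonate-bearing methylene on C2, next to N1 with its cyanomethyl group. On the substituted carbon at terminal nitrogen path, N1-C5 and N7-C2 form: `N#CC[N:1]=[N+:6]=[N-:7].COC(=O)OC[C:2]#[CH:5]>>COC(=O)OC[c:2]1[n:7][n:6][n:1](CC#N)[cH:5]1`. In the product `COC(=O)OC[c:2]1[cH:5][n:1](CC#N)[n:6][n:7]1`, C5 stands between the two substituted ring atoms. Each product as drawn holds a five-membered ring. N6 takes no new partner in either path and stands between N1 and N7 in each ring.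

From the structures alone, the forecaster reasoned that any polarization would make C5 the better acceptor and N1 the better donor. Pairing N1 with C5 should then suit the partners. The forecaster argued that two groups on the neighbouring atoms C2 and N1 would also be a poor arrangement. The forecaster expected that the substituted carbon at terminal nitrogen path would lie below the other, and it judged that both effects would be weak enough to keep the gap narrow.

The level is ωB97M-V/def2-TZVP//B3LYP-D3(BJ)/def2-SVP in the gas phase, the energies are given in electronic energy and a barrier is counted from the separated molecules, unless something else is named. On the order of the two paths, the blind forecast that the substituted carbon at terminal nitrogen path would have the lower barrier does not hold: the barrier in electronic energy above the separated molecules at ωB97M-V/def2-TZVP//B3LYP-D3(BJ)/def2-SVP in the gas phase on the substituted carbon at terminal nitrogen path, 17.2 kcal/mol, is higher than that on the substituted carbon at substituted nitrogen path, 15.2 kcal/mol. The blind forecast of 1.2 kcal/mol for the gap by which the substituted carbon at terminal nitrogen path would lie below the other, both barriers taken in electronic energy above the separated molecules at ωB97M-V/def2-TZVP//B3LYP-D3(BJ)/def2-SVP in the gas phase, came out 3.2 kcal/mol too large.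

The calculation treats each path as a single step with its own saddle point, and the geometry of these two structures comes next. Where C2 meets N1 and C5 meets N7, N7-C5 at the transition state of the substituted carbon at substituted nitrogen path, 2.08 Å, is shorter than N1-C2, 2.28 Å. With the pairing reversed, N1-C5 at the transition state of the substituted carbon at terminal nitrogen path, 2.19 Å, and N7-C2, 2.20 Å, are about the same. For the bonding at these two points, bond orders are Wiberg bond orders in the IAO basis, at B3LYP-D3(BJ)/def2-SVP. In these terms, at the transition state of the substituted carbon at terminal nitrogen path, N1-C5 and N7-C2 are about equally far along. The two structures share one further feature: the transition state is early in both paths.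

The energetic comparison can now be stated in full. The substituted carbon at substituted nitrogen path is favoured over the substituted carbon at terminal nitrogen path, of the paths computed, and the barrier in electronic energy above the separated molecules at ωB97M-V/def2-TZVP//B3LYP-D3(BJ)/def2-SVP in the gas phase of the substituted carbon at substituted nitrogen path lies 2.0 kcal/mol below that of the substituted carbon at terminal nitrogen path.

What, then, separates the two saddle points? One question is how far the forming bonds have come, and here the mean share of their change in bond order that the two forming bonds have made at the transition state of the substituted carbon at terminal nitrogen path, 21%, and that at the transition state of the substituted carbon at substituted nitrogen path, 22%, are about the same. A second question is how evenly the two bonds share that progress, and on this measure the synchronicity at the transition state of the substituted carbon at substituted nitrogen path, 0.87, is smaller than that at the transition state of the substituted carbon at terminal nitrogen path, 0.97. A third concerns the two products at the end of each path: the reaction energy in electronic energy between the separate, relaxed molecules of the two sides at ωB97M-V/def2-TZVP//B3LYP-D3(BJ)/def2-SVP in the gas phase on the substituted carbon at terminal nitrogen path, -77.6 kcal/mol, and that on the substituted carbon at substituted nitrogen path, -77.8 kcal/mol, are about the same. A last reading comes from the energies of the geometry optimisations themselves: the barrier in electronic energy above the separated molecules at B3LYP-D3(BJ)/def2-SVP in the gas phase on the substituted carbon at terminal nitrogen path, 11.6 kcal/mol, is higher than that on the substituted carbon at substituted nitrogen path, 7.0 kcal/mol.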